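The question is what happens to the barrier of a double hydrogen transfer from an alcohol to an aldehyde when the methoxymethyl group of the aldehyde is exchanged for a cyanomethyl group.

The reaction of the methoxymethyl member is drawn as `C[CH2:9][OH:5].COCC(C)(C)[CH:4]=[O:8]>>C[CH:9]=[O:5].COCC(C)(C)[CH2:4][OH:8]`. In `C[CH2:9][OH:5]` the carbon C9 carries H9 and the oxygen O5, and O5 carries H5. In `COCC(C)(C)[CH:4]=[O:8]` the aldehyde carbon C4 is double-bonded to O8 and joined to a quaternary carbon that bears two methyl groups and the varied group. The cyanomethyl member has `CC(C)(CC#N)[CH:4]=[O:8]` as its aldehyde. The varied group is on none of the reacting atoms: it hangs on the quaternary carbon beside C4. In both members a methylene carbon links that quaternary carbon to the end of the group, the ether oxygen with its methyl in one and the cyano group in the other.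

H9-C4 forms and H9-C9 breaks, while H5-O8 forms and O5-H5 breaks. The alcohol leaves as `CC=O`, and the aldehyde partner ends as the primary alcohol `COCC(C)(C)CO` or, in the cyanomethyl member, as `CC(C)(CO)CC#N`.

The forecaster reasoned that neither group would be conjugated with the carbonyl. It thought the difference would be inductive and electrostatic, weakened by the saturated carbons in between. The cyano group was expected to pull electron density from C4 and to stabilise the partial alkoxide character arriving on O8 and C4 with the hydride. The forecaster judged the ether oxygen a clearly weaker withdrawing group than the nitrile. Its lone pairs might also donate slightly through space. The forecaster concluded that the cyanomethyl member would have the lower barrier and that the distance from the reacting centre would damp the gap.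

Unless something else is named, an energy here is an electronic energy at ωB97M-V/def2-TZVP on geometries from B3LYP-D3(BJ)/def2-SVP in the gas phase and a barrier is counted from the separated molecules. As to the direction of the effect, the blind forecast that the cyanomethyl member would have the lower barrier does not hold: the barrier in electronic energy above the separated molecules at ωB97M-V/def2-TZVP//B3LYP-D3(BJ)/def2-SVP in the gas phase for the methoxymethyl member, 25.0 kcal/mol, is lower than that for the cyanomethyl member, 26.2 kcal/mol. The blind forecast of 1.5 kcal/mol for the gap by which the cyanomethyl member would lie below the other, both barriers taken in electronic energy above the separated molecules at ωB97M-V/def2-TZVP//B3LYP-D3(BJ)/def2-SVP in the gas phase, came out 2.7 kcal/mol too large. In the calculation, the barrier in electronic energy above the separated molecules at ωB97M-V/def2-TZVP//B3LYP-D3(BJ)/def2-SVP in the gas phase of the methoxymethyl member lies 1.2 kcal/mol below that of the cyanomethyl member.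

The two transition states come next, and bond orders are Wiberg bond orders in the IAO basis, at B3LYP-D3(BJ)/def2-SVP. The exchanged group stands beside C4. The next bonds to ask about are H9-C4 and its partner H9-C9. H9-C9 and H9-C4 are about equally far along at the transition state of the methoxymethyl member, and H9-C9 and H9-C4 are about equally far along at the transition state of the cyanomethyl member. Then come the two bonds to H5, at O8 and at O5. At the transition state of the methoxymethyl member, H5-O8 and O5-H5 are about equally far along, and at the transition state of the cyanomethyl member, H5-O8 and O5-H5 are about equally far along. The transition state is central in both members. Set side by side, the two members are about the same in the mean share of their change in bond order that the four forming and breaking bonds have made, the share of its change in bond order that H9-C4 has made, the share of its change in bond order that H5-O8 has made, the share of its change in bond order that H9-C9 has made, the share of its change in bond order that O5-H5 has made and the synchronicity, all at the transition state.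

For the end of the step, the reaction energy in electronic energy between the separate, relaxed molecules of the two sides at ωB97M-V/def2-TZVP//B3LYP-D3(BJ)/def2-SVP in the gas phase for the methoxymethyl member, -2.8 kcal/mol, is lower than that for the cyanomethyl member, -1.5 kcal/mol. Finally, the barrier in electronic energy above the separated molecules at B3LYP-D3(BJ)/def2-SVP in the gas phase for the methoxymethyl member, 16.0 kcal/mol, is lower than that for the cyanomethyl member, 17.3 kcal/mol.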